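`FC(F)[N+:9]#[C-:8].CO[c:10]1[n:2][n:4][c:6](OC)[n:5][n:11]1`

I start with what is drawn. C10 and C6 each carry a methoxy group. C10 is bonded to N2 and N11, and C6 is bonded to N4 and N5. The other partner has a terminal carbon, C8, bonded to N9, and N9 carries the difluoromethyl group. C8 bears the formal negative charge and N9 the formal positive one. I write the reaction down: `FC(F)[N+:9]#[C-:8].CO[c:10]1[n:2][n:4][c:6](OC)[n:5][n:11]1>>CO[C@:10]12[C:8](=[N:9]C(F)F)[C@:6](OC)([N:4]=[N:2]1)[N:5]=[N:11]2`.

As drawn, from left to right, this step is a [4+1] cycloaddition of an isocyanide to a 1,2,4,5-tetrazine.

I read the changes off the drawing. Two bonds form, C8-C10 and C8-C6, in the same step. N4-N2 rises to a double bond. N11-N5 rises to a double bond as well. C8 ends as an imine carbon, and C10 and C6 become bridgeheads of a bicyclic cage.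

Now the forecaster's view of the climb. The forecaster reasoned that the methoxy groups would feed electron density into the ring. It reasoned that this would raise the empty ring orbital needed by the lone pair on C8. It expected the difluoromethyl group to pull density away from C8 and make it a weaker nucleophile. The forecaster concluded that both partners would push the barrier up.

Then its view of the overall balance. The forecaster expected the change of the isocyanide carbon into an imine carbon to release a great deal of energy. It reasoned that leaving the high-energy tetrazine ring would add to that gain. It expected the lost ring stabilisation and the cost of the new cage to work against both. The forecaster judged that the balance would still favour the product.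

Now I need a number. Here the level is ωB97M-V/def2-TZVP//B3LYP-D3(BJ)/def2-SVP in the gas phase, energies are told in electronic energy and a barrier is measured from the separated molecules, save where something else is named. The calculation finds a barrier that comes to 22.0 kcal/mol in electronic energy above the separated molecules at ωB97M-V/def2-TZVP//B3LYP-D3(BJ)/def2-SVP in the gas phase. On the height of this climb, the blind forecast of 27.0 kcal/mol for the barrier in electronic energy above the separated molecules at ωB97M-V/def2-TZVP//B3LYP-D3(BJ)/def2-SVP in the gas phase was 5.0 kcal/mol too high.

I go through the kinds of energy one at a time. Zero-point energy is the vibrational energy that a molecule keeps even in its lowest vibrational state. With that term I have a barrier that comes to 22.6 kcal/mol in electronic energy with zero-point energy above the separated molecules at ωB97M-V/def2-TZVP//B3LYP-D3(BJ)/def2-SVP in the gas phase. Enthalpy is next, and I write down a barrier that comes to 22.3 kcal/mol in enthalpy above the separated molecules at ωB97M-V/def2-TZVP//B3LYP-D3(BJ)/def2-SVP in the gas phase. Free energy comes after it, with a barrier that comes to 34.0 kcal/mol in free energy (harmonic, 1 atm) above the separated molecules at ωB97M-V/def2-TZVP//B3LYP-D3(BJ)/def2-SVP in the gas phase. Treating the low modes differently gives a barrier that comes to 35.6 kcal/mol in free energy (low modes after Grimme, 1 atm) above the separated molecules at ωB97M-V/def2-TZVP//B3LYP-D3(BJ)/def2-SVP in the gas phase. I go back to the harmonic treatment and change the standard state, which leaves a barrier that comes to 32.1 kcal/mol in free energy (harmonic, 1 M) above the separated molecules at ωB97M-V/def2-TZVP//B3LYP-D3(BJ)/def2-SVP in the gas phase. Both changes at once give a barrier that comes to 33.7 kcal/mol in free energy (low modes after Grimme, 1 M) above the separated molecules at ωB97M-V/def2-TZVP//B3LYP-D3(BJ)/def2-SVP in the gas phase.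

Now I hold the geometries fixed and change only the level.

With the saddle point and the minima on both sides kept as optimised at B3LYP-D3(BJ)/def2-SVP, the barrier in electronic energy above the separated molecules in the gas phase comes to 17.9 kcal/mol at B3LYP-D3(BJ)/def2-SVP, 22.2 kcal/mol at B3LYP/6-31G(d), 20.9 kcal/mol at M06-2X/6-311+G(d,p), 15.7 kcal/mol at PBE0-D3(BJ)/def2-TZVP and 22.0 kcal/mol at ωB97M-V/def2-TZVP.

Set against the geometry's own level, from B3LYP-D3(BJ)/def2-SVP to B3LYP/6-31G(d)//B3LYP-D3(BJ)/def2-SVP the barrier, counted from the separated molecules, rises by 4.3 kcal/mol; both barriers are in electronic energy in the gas phase. In the same comparison, from B3LYP-D3(BJ)/def2-SVP to M06-2X/6-311+G(d,p)//B3LYP-D3(BJ)/def2-SVP the barrier, counted from the separated molecules, rises by 3.0 kcal/mol; both barriers are in electronic energy in the gas phase. The remaining case is this: from B3LYP-D3(BJ)/def2-SVP to PBE0-D3(BJ)/def2-TZVP//B3LYP-D3(BJ)/def2-SVP the barrier, counted from the separated molecules, falls by 2.2 kcal/mol; both barriers are in electronic energy in the gas phase.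

That leaves where the step leads. The step has a reaction energy of 5.2 kcal/mol in electronic energy between the minima at the two ends of the path at ωB97M-V/def2-TZVP//B3LYP-D3(BJ)/def2-SVP in the gas phase. The geometry's own level gives a reaction energy of 9.2 kcal/mol in electronic energy between the minima at the two ends of the path at B3LYP-D3(BJ)/def2-SVP in the gas phase. I also note a reaction energy of -3.2 kcal/mol in electronic energy between the separate, relaxed molecules of the two sides at ωB97M-V/def2-TZVP//B3LYP-D3(BJ)/def2-SVP in the gas phase. The blind forecast of -24.0 kcal/mol for the reaction energy in electronic energy between the separate, relaxed molecules of the two sides at ωB97M-V/def2-TZVP//B3LYP-D3(BJ)/def2-SVP in the gas phase was 20.8 kcal/mol too low.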